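The drawing shows which groups stand at the reacting atoms: `c1(c(O)c(C)c(CC=C)c(COCc2ccccc2)c1[CH:5]=[O:11])O.[C:7](=O)([C@H]1[N:2](/[CH:10]=[CH:6]/C)CCC1)[OH:1]>>O(Cc1c(CC=C)c(C)c(c(c1[C@H:5]([OH:11])[C@@H:6](C)/[CH:10]=[N+:2]1/CCC[C@H]1[C:7]([O-:1])=O)O)O)Cc1ccccc1`. In the substrate, the aldehyde carbon C5 and its oxygen O11 sit on a benzene ring, with a hydroxyl group on one neighbouring ring carbon and a benzyloxymethyl group on the other. In the propanal proline enamine, C6 bears a methyl group and a double bond to C10, and C10 is bonded to the ring nitrogen N2. The ring carbon next to N2 bears the carboxylic acid group, which holds C7, O1 and H1.

What happens here is an addition of a proline enamine to an aldehyde.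

Which bonds have to change? Two bonds form, C5-C6 and O11-H1, and one breaks, H1-O1. In the product, N2 and C10 are joined by a double bond, and C10-C6 and C5-O11 are single bonds. There N2 bears a positive formal charge and O1 a negative one.

What would one expect from these structures? The forecaster reasoned that the transition state would rely on the proton transfer to keep the charges close together. It expected H1 to sit between the two oxygens but nearer O11 because the forming alkoxide should be the stronger base. The forecaster thought the transition state should be fairly late because the step should be uphill towards the zwitterion, so it expected C5-C6 to be partly formed. The forecaster judged that contacts within the assembly would offset much of the intrinsic barrier. It reasoned that bringing the two molecules together should add a free-energy cost at standard pressure.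

How long are the reacting bonds at the saddle point? The computed structure has C5-C6 at 1.92 Å in the transition structure, against C5-C6 at 1.56 Å at the end of the path. The blind forecast of 2.00 Å for C5-C6 at the saddle point ended up 0.08 Å too long. Around the proton, O11-H1 in the transition structure, 1.43 Å, is longer than H1-O1, 1.05 Å. The blind guess of 1.20 Å for O11-H1 at the saddle point ended up 0.23 Å too short. The reactant has H1-O1 of length 0.98 Å at the path's start, and the product has O11-H1 of length 1.00 Å in the path's last minimum.

What bond orders go with these lengths? Wiberg bond orders come from GFN2-xTB. For the three bonds that form or break, the saddle point has a bond order of 0.47 for C5-C6 at the transition state, a bond order of 0.19 for O11-H1 and a bond order of 0.64 for H1-O1. In the enamine part, the same structure has a bond order of 1.32 for C10-C6 and a bond order of 1.45 for N2-C10. Around the two oxygen-bearing carbons, it has a bond order of 1.30 for C5-O11 and a bond order of 1.25 for O1-C7.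

How high does the barrier lie, and where does the step come out?

A neural network potential named OrbMol v2 provided energies and structures. Barriers count from the separate molecules, in gas-phase free energy (low modes after Grimme, at 298 K and 1 atm), unless said otherwise. The calculation returns a 24.7 kcal/mol barrier. The blind forecast of 23.0 kcal/mol for the barrier came out 1.7 kcal/mol too low. For the step as drawn, the computed balance is a reaction energy of 14.7 kcal/mol between the separated, relaxed molecules of the two sides. A single initial conformer underlies the barrier. The potential was trained to match ωB97M-V/def2-TZVPD. To agree with DFT on similar steps, the energy of the saddle point was lowered by three tenths of a kcal/mol.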